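On seeing the structures, the forecaster thought of a ring closure in which a charged three-atom unit adds across a carbon-carbon double bond. As drawn, partner A is `[CH2-:4]/[N+:2](C)=[CH:1]/C#N`, which bears C1, N2 and C4, and partner B is `C/[CH:5]=[CH:6]/C=O`, which bears C5 and C6. C1 carries the cyano group, C4 is a methylene end with the formal negative charge, and N2 between them carries the formal positive charge and a methyl group. C5 bears a methyl group and C6 bears the aldehyde group. The new bonds are C1-C5 and C4-C6, and the product `C[C@@H]1[C@@H](C=O)CN(C)[C@H]1C#N` is a five-membered ring.

What would somebody say of the climb with nothing but these drawings? The forecaster reasoned that the charged partner is high in energy and strongly nucleophilic. It reasoned that the enal is a good counterpart for it, so the barrier from the complex should be low. The forecaster judged the ring closure to be exothermic, and it concluded that the transition state should therefore lie early, with both forming bonds still long.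

How long should each of them be? The forecaster thought that the cyano group drains density from C1, so that C4 should be the more nucleophilic end, but it was probably mistaken in this ranking, since in such a unit the cyano-bearing carbon is usually the more nucleophilic one. It reasoned that C5 would be the more electrophilic alkene carbon, yet it thought the methyl group there would get in the way. The forecaster expected the methylene end to reach C6 with ease, and it expected C4-C6 to be the shorter of the two contacts. C1-C5 was expected to be the longer one.

Now to what has to be known. The geometry of the saddle point comes before anything else, and the shape found is endo, with the enal s-cis. That it is a genuine saddle point is shown by a single imaginary frequency of 249i cm-1. How close have C1 and C5 come? The optimised structure has C1-C5 at 2.25 Å at the transition state. On this distance, the forecast of 2.40 Å for C1-C5 is 0.15 Å longer than the calculated value and counts as a hit. And the other contact? There the same structure shows C4-C6 at 2.58 Å. The forecast of 2.15 Å for C4-C6 is 0.43 Å shorter than the calculated value. The guess that C4-C6 would be the shorter of the two contacts does not hold.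

A distance alone does not tell how much bonding is there, and for that a definition is needed: the bond orders are of Wiberg's kind, in the IAO basis and the charges are IAO charges, at B3LYP-D3(BJ)/def2-SVP. With it, C1-C5 stands at 30% of its change in bond order at the transition state, and C4-C6 stands at 16% of its change in bond order. Over the pair, the two forming bonds have made 23% of their change in bond order on average. Where on the path does that put the saddle point? The blind forecast that the transition state would be early holds: the transition state is early.

What remains is the height, and a height needs a convention: barriers are counted from the complex of the two partners; unless something else is named they are given in electronic energy, in the gas phase, at PBE0-D3(BJ)/def2-TZVP//B3LYP-D3(BJ)/def2-SVP. Where does the path end? The calculation gives a reaction energy in electronic energy between the minima at the two ends of the path at PBE0-D3(BJ)/def2-TZVP//B3LYP-D3(BJ)/def2-SVP in the gas phase that comes to -46.6 kcal/mol. For the climb itself it finds a 1.1 kcal/mol barrier in electronic energy above the complex of the two partners at PBE0-D3(BJ)/def2-TZVP//B3LYP-D3(BJ)/def2-SVP in the gas phase. As to that height, the blind forecast of 9.0 kcal/mol for the barrier in electronic energy above the complex of the two partners at PBE0-D3(BJ)/def2-TZVP//B3LYP-D3(BJ)/def2-SVP in the gas phase lies 7.9 kcal/mol over the calculated value.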